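What is there before anything changes? The first structure is `CCCC(=O)NN`, written with labels on the atoms that take part as `C[CH2:1][CH2:3][C:6](=O)[NH:2]N`. It is an open chain, and nothing in it closes a ring. A methyl group sits on C1. C1 also carries H1 and is bonded to the methylene carbon C3, and C3 is bonded to the carbonyl carbon C6. C6 holds a double-bonded oxygen and the nitrogen N2, and N2 carries one hydrogen and a terminal amino group. Every atom is drawn neutral.

Which of several like atoms carries a label into the next step is our convention, no finding; otherwise an atom keeps its label throughout. From the first structure to the last, by the labels: C6-H1 and C1-N2 are there at the end and were not at the start; C1-H1 and N2-C6 were there at the start and are not at the end; C3-C6 breaks and forms again on the way.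

A sceptic treats such a statement as a set of open questions. Which change belongs to which step? What molecules stand between the two ends? How high is each barrier, and how far has each bond come at its saddle point?

What changes in the first step? In step 1 C6-H1 forms and C1-H1 and C3-C6 break. One bond forms and two break, and the atoms C1, H1, C6 and C3 make up the ring of four atoms at the transition state. What does that give? The product side holds two molecules, `C=CC` and `NNC=O`, with labels `C[CH:1]=[CH2:3]` and `N[NH:2][CH:6]=O`. In propene C1 has the methyl group and one hydrogen, and H1 is not among its neighbours. C3-C1 rises to a double bond. In the partner molecule C6 carries the former H1 in the place where C3 stood, beside its oxygen and N2. A formyl group now sits on the hydrazine unit.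

What has to be known next is the height of the barrier, and for that the terms on which the energies are given. The energies are electronic energies, without zero-point or thermal corrections; the level is B3LYP-D3/TZVP, the medium the gas phase; a barrier counts from the side before its step, each molecule optimised on its own. Energies: the RGD1 data set's own, at B3LYP-D3/TZVP; bond orders and charges: ours, at B3LYP-D3(BJ)/def2-SVP on its geometries; the set tied each saddle point to its reaction by a trained classifier and reports no path followed from any of them at a DFT level. On those terms the calculation finds a barrier of 94.1 kcal/mol for step 1. And how do the two sides compare? Between them stands a reaction energy of 26.8 kcal/mol for step 1. For the way back there is a reverse barrier of 67.3 kcal/mol for step 1.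

How far has each bond come in the one picture at the saddle point? By bond order is meant the Wiberg bond order in the IAO basis, by charge the IAO charge, at B3LYP-D3(BJ)/def2-SVP on the data set's geometries. The optimised structure has C6-H1 at 1.21 Å and C1-H1 at 1.69 Å and C3-C6 at 1.70 Å at the saddle point of step 1. With these lengths come a bond order of 0.65 for C6-H1, a bond order of 0.21 for C1-H1 and a bond order of 0.69 for C3-C6. The carbon-carbon bond that is drawn double in propene shows a bond order of 1.17 for C3-C1.

The second step has these two molecules as its reactants. What has to be known now is where they join. In step 2 C3-C6 and C1-N2 form and N2-C6 breaks. Two bonds form and one breaks, and C1, C3, C6 and N2 are the ring of four atoms at the transition state. Read by the labels, in the product the formyl carbon C6 is bonded to C3 and the nitrogen N2 to C1, while C6 and N2 are no longer bonded there. C1-C3 drops to a single bond. The one molecule that results is `CC(CC=O)NN`, with labels `C[CH:1]([NH:2]N)[CH2:3][CH:6]=O`. It is an open chain too. C1 bears the methyl group, the hydrazine unit by its nitrogen N2, and C3. C3 bears C6, and C6, with the former H1 and its oxygen, is an aldehyde group.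

How high is this barrier? The computed answer is a barrier of 51.0 kcal/mol for step 2. And the two sides of this step? Between them stands a reaction energy of -2.2 kcal/mol for step 2. How far have the bonds come here? In the geometry one finds C3-C6 at 1.86 Å and C1-N2 at 2.04 Å and N2-C6 at 1.56 Å at the saddle point of step 2. The bond orders that go with them are a bond order of 0.55 for C3-C6, a bond order of 0.39 for C1-N2 and a bond order of 0.81 for N2-C6. For the carbon-carbon bond drawn double in propene there is a bond order of 1.28 for C1-C3.

What does the profile look like once both steps are laid on one scale? The numbers do not say that a molecule would take this road: the data set holds each step as an entry of its own, and the joining is ours: one entry's product side is the next entry's reactant side, and its energies in the two entries agree within 0.05 kcal/mol. On where this road stops: the end of this chain lies 24.6 kcal/mol above the starting molecule. On its summit: no point of this chain lies higher than the saddle point of step 1, 94.1 kcal/mol above the starting molecule. For the second step, counted on the common scale: the products of step 1 lie 26.8 kcal/mol above the starting molecule; step 2's barrier is 51.0 kcal/mol; so its saddle point lies 77.8 kcal/mol above the starting molecule. And with the two barriers side by side: judged by electronic energy, step 1 is the slowest step of this chain: its barrier, 94.1 kcal/mol, is the largest, and it is also the largest rise to any later saddle point.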